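`NC(N)[CH2:1][CH2:4][NH2:5]`

Nothing about this fragmentation is taken on trust here; each claim waits for its number. Begin with the ring of atoms in which the bonds change. It has three members: C1, C4 and H4. In the reactant `NC(N)[CH2:1][CH2:4][NH2:5]` the methylene carbon C1 is bonded to C4, and C4 carries H4 and the amino nitrogen N5. On its other side C1 is joined to a carbon that bears two amino groups, and that part of the molecule appears unchanged in the products.

What must happen can be read from the whole reaction, `NC(N)[CH2:1][CH2:4][NH2:5]>>[NH2+:5]=[CH-:4].NC(N)[CH3:1]`. C1-C4 breaks. C4-H4 breaks. C1-H4 forms. The hydrogen therefore moves from one carbon of the cleaving bond to the other, and two fragments result: `[CH3:1]C(N)N`, which keeps C1 and receives H4, and `[CH-:4]=[NH2+:5]`, in which C4 is drawn with a negative formal charge beside a positively charged N5 and a double bond between them.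

The drawing leaves several things open. Where do the three ring atoms stand at the start of the stretch in which the bonds change, and at what energy? Where on that stretch does the transition state lie? How high is it? Which of the three bonds has come further there? Is there any stop on the way?

Two conventions have to be fixed, or the numbers mean nothing. For the energies, unless something else is named, an energy here is an electronic energy at B3LYP-D3(BJ)/def2-SVP in the gas phase, and a barrier is counted from the minimum at the reactant end of the path. For the bonds, the bond orders are of Wiberg's kind, in the IAO basis.

Now to the reactant end, where the thing to look at is the distance between H4 and the carbon that is to receive it, along with the carbon-carbon bond of the ring. The calculation finds that 1% into the stretch of the path in which the bonds change, the electronic energy at B3LYP-D3(BJ)/def2-SVP in the gas phase stands at 32.2 kcal/mol above the minimum at the reactant end of the path; C1-H4 is 2.42 Å long (bond order 0.00), C4-H4 is 1.10 Å long (0.96), C1-C4 is 2.06 Å long (0.84).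

The next thing a sceptic needs is the location of the top. According to the calculation, the transition state comes at 42% of the stretch of the path in which the bonds change. Location on the stretch is one measure; progress of the bonds is another, and judged by how far the bond changes have come, the transition state is early.

How do the three bonds compare at that point? Two comparisons can be made. The calculation finds that at the transition state, C1-C4 is further along than C1-H4. Likewise, C1-C4 is further along than C4-H4 at the transition state.

Does the molecule rest anywhere between the two ends? On this the calculation is plain: the path runs in one stage.

Then the height. The path's own top gives a barrier of 77.7 kcal/mol in electronic energy above the minimum at the reactant end of the path at B3LYP-D3(BJ)/def2-SVP in the gas phase. One functional with one basis is a single witness, and a second one was asked on the same geometries; it gives a barrier of 83.9 kcal/mol in electronic energy above the minimum at the reactant end of the path at ωB97M-V/def2-TZVP//B3LYP-D3(BJ)/def2-SVP in the gas phase.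

What remains is the product end. There the points of interest are whether H4 has settled on C1, how distant it is from C4, how widely the two carbons have separated, and where the energy stands for the two fragments still lying side by side. The calculation shows that 99% into the stretch of the path in which the bonds change, the electronic energy at B3LYP-D3(BJ)/def2-SVP in the gas phase stands at 55.5 kcal/mol above the minimum at the reactant end of the path; C1-H4 is 1.10 Å long (bond order 0.90), C4-H4 is 1.95 Å long (0.06), C1-C4 is 2.91 Å long (0.04).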